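Problem as set. Take the one-step rearrangement `[H]/[N:6]=[C:3](\O)[C@H:1]1C[C:7]1=C>>C=[C:7]1C[CH:1]=[C:3](O)[NH:6]1`. How high is the barrier, and how long are C7-C1 and N6-C7 at the transition state? The convention for the answer: the level is B3LYP-D3/TZVP in the gas phase and the energies are given in electronic energy, unless something else is named; a barrier is counted from the reactant as the data set optimised it on its own. The RGD1 data set reports no path followed from this saddle point at a DFT level; it assigned the saddle point to this reaction with a trained classifier; the energies, at B3LYP-D3/TZVP, are the set's own, and the bond orders and charges are ours, at B3LYP-D3(BJ)/def2-SVP on the set's geometries. The data set lists this step in the opposite direction: the side told here as the reactant is the one that it lists as the product, and the barrier told here is counted from the data set's own energies of the saddle point and of that side.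

Solution, beginning with what the drawings say. The reactant `[H]/[N:6]=[C:3](\O)[C@H:1]1C[C:7]1=C` is a three-membered carbon ring. C1 carries the side group, whose carbon C3 has a hydroxyl group and a double bond to N6, and N6 bears one hydrogen. C7 is the ring carbon with the exocyclic methylene group. The third ring member is a plain methylene carbon, which keeps both of its ring bonds. The product `C=[C:7]1C[CH:1]=[C:3](O)[NH:6]1` is a five-membered ring made of C7, the methylene carbon, C1, C3 and N6.

Now the bookkeeping. C7-C1 breaks. N6-C7 forms. N6-C3 drops to a single bond, and C3-C1 rises to a double bond. The hydroxyl group, the hydrogen on nitrogen and the exocyclic methylene group stand unchanged on both sides. The reacting atoms C7, C1, C3 and N6 make a ring of four at the saddle point. In effect C7 is handed from C1 to N6, with C3 as the atom between them.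

What would one say without a computer? The forecaster reasoned that opening the small ring should help the step. It mistakenly thought that the centre developing at C7 would be spread over the exocyclic double bond, though that centre is vinylic, with its orbital at right angles to the π bond. It also thought that C1 would be stabilised by the neighbouring carbon-nitrogen double bond and, probably wrongly, by the hydroxyl group on C3, which sits on the middle carbon of the aza-allyl unit, where it can do little for C1. The forecaster argued that these helps should put the barrier below that of a plain hydrocarbon ring expansion. It also expected the barrier to remain high, since a carbon-carbon bond would have to be largely broken before the new bond paid anything back. For the geometry the forecaster pictured the breaking bond as strongly stretched. It expected the nitrogen contact to be the longer of the two distances, since the closure should come behind the opening.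

Question one is the height of the barrier. The calculation gives a barrier of 57.8 kcal/mol in electronic energy at B3LYP-D3/TZVP in the gas phase (above the reactant as the data set optimised it on its own). On the barrier: the blind forecast of 38.0 kcal/mol for the barrier in electronic energy at B3LYP-D3/TZVP in the gas phase (above the reactant as the data set optimised it on its own) lies 19.8 kcal/mol under the calculated value. For the balance between the two sides the calculation gives a reaction energy in electronic energy at B3LYP-D3/TZVP in the gas phase (between the molecules of the two sides, each as the data set optimised it on its own) that comes to -17.4 kcal/mol. The way back has a reverse barrier in electronic energy at B3LYP-D3/TZVP in the gas phase (above the product as the data set optimised it on its own) that comes to 75.3 kcal/mol.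

Question two is the geometry of the four-atom ring. The calculated saddle point shows lengths of 2.06 Å for C7-C1 and 2.24 Å for N6-C7 at the transition state. On the breaking bond: the forecast of 2.20 Å for C7-C1 is 0.14 Å longer than the calculated value and counts as a hit. On the forming bond: the forecast of 2.45 Å for N6-C7 is 0.21 Å longer than the calculated value.

Question three is how far each bond has changed in that one picture. A note on definitions: bond orders are Wiberg bond orders in the IAO basis and charges are IAO charges, at B3LYP-D3(BJ)/def2-SVP on the data set's geometries. The calculation gives C7-C1 with a bond order of 0.42 at the transition state and N6-C7 with a bond order of 0.30. As shares of the change: C7-C1 has made 58% of its change in bond order, and N6-C7 has made 27% of its change in bond order. Comparing the two: C7-C1 is further along than N6-C7 at the transition state. Averaged, on average the two forming and breaking bonds stand at 42% of their change in bond order at the transition state, and this is a central transition state. The two bonds that only shift their order come out as N6-C3 with a bond order of 1.52 at the transition state and C3-C1 with a bond order of 1.28. For the charges on the three atoms of the handover the calculation gives C7 with a charge of 0.18 e, N6 with a charge of -0.55 e and C1 with a charge of -0.28 e.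

Answer: a barrier of 57.8 kcal/mol in electronic energy at B3LYP-D3/TZVP in the gas phase (above the reactant as the data set optimised it on its own); C7-C1 at 2.06 Å and N6-C7 at 2.24 Å at the transition state.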